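Student: How close can one get to the transition state of this ring closure with nothing but the drawn structures to go on?

A good case to try it on. The forecaster could see the two reactants, the product, the list of bonds that change, and the method that the numbers would come from. It could see no energy, no length and no bond order. To fix the names, partner A is `[CH2:8]=[CH:6]/[CH:5]=[CH:1]/Br`, which bears C1, C5, C6 and C8, and partner B is `N#C/[CH:4]=[CH:9]/Cl`, which bears C4 and C9. Read the drawing: C1 carries the bromine, C8 is the methylene end of the same chain, C4 carries the cyano group and C9 carries the chlorine. Two bonds form, C8-C4 and C1-C9, and a six-membered ring closes. C6-C5 rises to a double bond, while C8-C6, C5-C1 and C4-C9 each drop to a single bond. The whole change is `Br/[CH:1]=[CH:5]/[CH:6]=[CH2:8].N#C/[CH:4]=[CH:9]/Cl>>N#C[C@H:4]1[CH2:8][CH:6]=[CH:5][C@@H:1](Br)[C@@H:9]1Cl`, and the path followed is the endo one.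

Now the reasoning from the structures alone. The forecaster reasoned that the cyano group would pull electron density out of its alkene and, mistakenly, that this would make C4 the site that takes up electrons most readily, when that site is in fact the far carbon, C9. It thought that the lone pairs of the bromine on C1 would push density through the chain toward C8, and it expected C8, the one end with no substituent, to be the easiest to approach. From both arguments the forecaster concluded that C8-C4 should be the more developed of the new bonds at the saddle point. C1-C9 was expected to stay long, since the forecaster pictured the two halogens on neighbouring carbons keeping those atoms apart. For the barrier the forecaster assumed the value of a plain four-carbon chain meeting a cyano-bearing alkene, and it expected the cost of the halogens to outweigh the weak push from bromine. Seeing new bonds that should still be long and a charge shift that should be small, the forecaster judged that the transition state would be central.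

Then the calculation, beginning with geometry. In the optimised saddle point, where the reacting atoms form a ring of six, one finds C8-C4 at 2.22 Å at the transition state. On this length, the forecast of 2.15 Å for C8-C4 came out 0.07 Å too short, which counts as a hit. The other new bond comes out as C1-C9 at 2.25 Å. The forecast of 2.45 Å for C1-C9 came out 0.20 Å too long. Side by side, C8-C4 at the transition state, 2.22 Å, and C1-C9, 2.25 Å, are about the same.

How high is the climb? A word on conventions comes before any energy: energies are given in electronic energy at ωB97M-V/def2-TZVP//B3LYP-D3(BJ)/def2-SVP in the gas phase, unless something else is named, and a barrier is counted from the separated molecules. With the geometry method alone the result is a 14.1 kcal/mol barrier in electronic energy above the separated molecules at B3LYP-D3(BJ)/def2-SVP in the gas phase. The refined energy yields a 20.3 kcal/mol barrier in electronic energy above the separated molecules at ωB97M-V/def2-TZVP//B3LYP-D3(BJ)/def2-SVP in the gas phase. As for that height, the blind forecast of 20.5 kcal/mol for the barrier in electronic energy above the separated molecules at ωB97M-V/def2-TZVP//B3LYP-D3(BJ)/def2-SVP in the gas phase came out 0.2 kcal/mol too high, which counts as a hit.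

What remains is where along the path the saddle point lies, and for that one needs bond orders; by bond order is meant the Wiberg bond order in the IAO basis, by charge the IAO charge, at B3LYP-D3(BJ)/def2-SVP. For the two new bonds, the bond order of C8-C4 at the transition state, 0.36, and that of C1-C9, 0.36, are about the same. Set against the finished product, on average the two forming bonds stand at 36% of their change in bond order at the transition state. Regarding the position of the saddle point, the blind forecast that the transition state would be central does not hold: this is an early transition state.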